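Begin with what is drawn, and ask what it can settle. The drawing of `C[n:6]1[n:1][cH:4][n:2][n:7]1` shows a five-membered ring of four nitrogens and one carbon. C4 carries a hydrogen and stands between N1 and N2, while N6 has N1 and N7 as its ring neighbours and carries the one group that varies. The reaction, `C[n:6]1[n:1][cH:4][n:2][n:7]1>>C[N-:6][N+:1]#[CH:4].[N:2]#[N:7]`, breaks two ring bonds, C4-N2 and N6-N7. N2 and N7 leave as `N#N`. What stays behind is the open chain `[CH:4]#[N+:1][N-:6]C`, with a formal negative charge drawn on N6 and a formal positive charge drawn on N1. The varied group therefore sits directly on an atom of one breaking bond, and every member attaches it through a carbon.

What differs from member to member? Only that group. The methyl, ethyl and tert-butyl members form one trio, with an open group of carbon and hydrogen alone; call it the open hydrocarbon trio. A second trio puts a six-membered ring on N6: the phenyl member, `c1ccc(-[n:6]2[n:1][cH:4][n:2][n:7]2)cc1`, the 3-pyridyl member, `c1cncc(-[n:6]2[n:1][cH:4][n:2][n:7]2)c1`, with a nitrogen in that ring, and the 2-chlorophenyl member, `Clc1ccccc1-[n:6]1[n:1][cH:4][n:2][n:7]1`, with a chlorine on the ring carbon next to the point of attachment. The seventh, `FC(F)(F)[n:6]1[n:1][cH:4][n:2][n:7]1`, stands apart, with three fluorines on the carbon attached to N6.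

The drawings say which bonds must go, yet they hold no energy. What should one expect from them alone? The forecaster reasoned that the barrier would depend on how well the group could carry the negative charge developing on N6. It expected the three ring-bearing members to open most easily, since such a ring should spread that charge. The forecaster thought that electron-poor rings would do this best. It expected the 2-chlorophenyl member to be lowest, then the 3-pyridyl member, then the phenyl member. The forecaster reasoned that the trifluoromethyl group could not conjugate but that its inductive pull would help N6. It expected that member to lie above the three ring-bearing members and below the remaining three. The forecaster argued that electron donation into N6 would be unhelpful, and it expected the open hydrocarbon trio to be the slowest. Within that trio the tert-butyl member should be the easiest, then the ethyl member, with the methyl member highest.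

A sceptic wants the terms fixed before any energy is quoted. Barriers are counted from the reactant at its lowest located minimum; unless something else is named they are given in electronic energy, in the gas phase, at ωB97M-V/def2-TZVP//B3LYP-D3(BJ)/def2-SVP.

The two ends of the reaction can be examined ahead of the barrier. What does the group do to the energy of the whole change? In the calculation, in rising order of the reaction energy in electronic energy between the separate, relaxed molecules of the two sides at ωB97M-V/def2-TZVP//B3LYP-D3(BJ)/def2-SVP in the gas phase: the trifluoromethyl member, 11.3 kcal/mol; the 2-chlorophenyl member, 18.8 kcal/mol; the 3-pyridyl member, 21.1 kcal/mol; the phenyl member, 22.2 kcal/mol; the tert-butyl member, 26.4 kcal/mol, and the methyl member, 26.7 kcal/mol, and the ethyl member, 27.2 kcal/mol, about the same.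

Can one line be laid through those values and the barriers? Across the series the barrier in electronic energy above the reactant at its lowest located minimum at ωB97M-V/def2-TZVP//B3LYP-D3(BJ)/def2-SVP in the gas phase goes up as the reaction energy in electronic energy between the separate, relaxed molecules of the two sides at ωB97M-V/def2-TZVP//B3LYP-D3(BJ)/def2-SVP in the gas phase goes up. Computed over the whole series, a line through the 7 members gives the barrier in electronic energy above the reactant at its lowest located minimum at ωB97M-V/def2-TZVP//B3LYP-D3(BJ)/def2-SVP in the gas phase a slope of 0.9 kcal/mol per kcal/mol against the reaction energy in electronic energy between the separate, relaxed molecules of the two sides at ωB97M-V/def2-TZVP//B3LYP-D3(BJ)/def2-SVP in the gas phase, with r squared 0.99 and a scatter of 0.4 kcal/mol.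

A line through seven points deserves a test, and the fair test removes one member and asks the remaining six to place it. The member to remove here is the trifluoromethyl member. A line against the reaction energy in electronic energy between the separate, relaxed molecules of the two sides at ωB97M-V/def2-TZVP//B3LYP-D3(BJ)/def2-SVP in the gas phase that was fitted without the trifluoromethyl member puts the barrier in electronic energy above the reactant at its lowest located minimum at ωB97M-V/def2-TZVP//B3LYP-D3(BJ)/def2-SVP in the gas phase of that member at 39.3 kcal/mol, which came out 0.9 kcal/mol too high.

Now the barriers themselves, member by member. On their sequence, the blind forecast that the barriers would rise in the order the 2-chlorophenyl member, the 3-pyridyl member, the phenyl member, the trifluoromethyl member, the tert-butyl member, the ethyl member and the methyl member does not hold: in rising order of the barrier in electronic energy above the reactant at its lowest located minimum at ωB97M-V/def2-TZVP//B3LYP-D3(BJ)/def2-SVP in the gas phase: the trifluoromethyl member, 38.4 kcal/mol; the 2-chlorophenyl member, 46.4 kcal/mol, and the 3-pyridyl member, 47.1 kcal/mol, about the same; the phenyl member, 48.4 kcal/mol; the tert-butyl member, 52.2 kcal/mol, and the methyl member, 52.8 kcal/mol, and the ethyl member, 53.0 kcal/mol, about the same. The seven values cover a range of 14.6 kcal/mol between the lowest and the highest value of the barrier in electronic energy above the reactant at its lowest located minimum at ωB97M-V/def2-TZVP//B3LYP-D3(BJ)/def2-SVP in the gas phase in the series.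

Does the reaction energy go along with the barrier here?

Among the seven members, in every pair that differs in both, the lower barrier in electronic energy above the reactant at its lowest located minimum at ωB97M-V/def2-TZVP//B3LYP-D3(BJ)/def2-SVP in the gas phase goes with the lower reaction energy between the separate, relaxed molecules of the two sides.

Next come the transition states themselves. To speak of how far a bond has come, a measure is needed, and by bond order is meant the Wiberg bond order in the IAO basis, at B3LYP-D3(BJ)/def2-SVP. Where on the path does the saddle point stand? The transition state is late in all seven members. Two members from different groups can be set side by side: the two breaking bonds have made 70% of their change in bond order on average at the transition state of the methyl member, and the two breaking bonds have made 70% of their change in bond order on average at the transition state of the trifluoromethyl member.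

How evenly do the two bonds change? One member from each kind of group will serve, and the calculation assigns a synchronicity of 0.89 at the transition state of the methyl member, a synchronicity of 0.86 at the transition state of the phenyl member and a synchronicity of 0.84 at the transition state of the trifluoromethyl member.

What remains to be asked of the geometry is the plainest thing of all, the lengths of the two bonds on their way to breaking. The saddle points of the open hydrocarbon trio have 1.80 Å for C4-N2 and 2.22 Å for N6-N7 at the transition state of the methyl member, 1.80 Å for C4-N2 and 2.22 Å for N6-N7 at the transition state of the ethyl member and 1.80 Å for C4-N2 and 2.22 Å for N6-N7 at the transition state of the tert-butyl member. Those of the ring trio have 1.77 Å for C4-N2 and 2.28 Å for N6-N7 at the transition state of the phenyl member, 1.77 Å for C4-N2 and 2.29 Å for N6-N7 at the transition state of the 3-pyridyl member and 1.77 Å for C4-N2 and 2.27 Å for N6-N7 at the transition state of the 2-chlorophenyl member. The seventh optimised structure has 1.75 Å for C4-N2 and 2.31 Å for N6-N7 at the transition state of the trifluoromethyl member.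

And the N6-N7 distance at the transition state: does it go along with the barrier?

Among the seven members, in every pair that differs in both, the lower barrier in electronic energy above the reactant at its lowest located minimum at ωB97M-V/def2-TZVP//B3LYP-D3(BJ)/def2-SVP in the gas phase goes with the longer N6-N7 distance at the transition state; in four further pairs the barrier differs though that distance does not.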